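How far along its path does the saddle point of the step `C/[N:2]=[C:1](\c1ccc(-c2ccncc2)cc1)[N:8]=[N+:4]=[N-:9]>>C[n:2]1[c:1](-c2ccc(-c3ccncc3)cc2)[n:8][n:4][n:9]1` lie, how does that position go with the reaction energy, and where does the step stand among its like?

One bond has to be made, N2-N9, and none of the links between the atoms has to be broken. The remaining changes are changes of bond order along the chain of atoms N2, C1, N8, N4 and N9. The step drawn here, read from left to right, is an azide-tetrazole ring closure.

The reactant `C/[N:2]=[C:1](/[N:8]=[N+:4]=[N-:9])c1ccc(-c2ccncc2)cc1` is a single molecule, so both ends of the new bond belong to one chain and no second partner comes in. N2 is an imine nitrogen: it carries a methyl group and is joined to C1 by a double bond. C1 is the imine carbon, and it bears two further groups: the azide group, attached through N8, and an aryl group. In the azide group N8 is the inner nitrogen, N4 the central nitrogen with a formal positive charge, and N9 the terminal nitrogen with a formal negative charge. The aryl group is a benzene ring that carries a pyridine ring at its para position, joined through the pyridine carbon opposite the pyridine nitrogen. Neither of these two rings holds an atom of the bonds that change.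

The product `C[n:2]1[n:9][n:4][n:8][c:1]1-c1ccc(-c2ccncc2)cc1` is an isomer of the reactant and carries no formal charges as drawn. The N2-N9 bond closes a five-membered ring of four nitrogens and one carbon: N2, C1, N8, N4 and N9. In a drawing with alternating single and double bonds, N2-C1 and N8-N4 drop to single bonds and C1-N8 rises to a double bond. N4-N9, the outer bond of the azide group, now lies in the ring. The methyl group stays on N2 and the aryl group stays on C1, so the two substituents of the ring sit on neighbouring ring atoms. N8, N4 and N9 carry no substituent.

How far a bond has come means the share that it has made of its change in Wiberg bond order between the path's two ends; energies are electronic, at B3LYP-D3(BJ)/def2-SVP, in the gas phase, counted from the minimum at the reactant end of the path. The step has a barrier of 13.0 kcal/mol and a reaction energy of -18.0 kcal/mol. The saddle point in numbers: N2-N9 2.19 Å (bond order 0.32). There the forming bond has come 23% of its way; in its class, 382 steps computed alike, the median is 36% and eight of ten lie between 23% and 39%: this step lies at the lower edge of that span, within a point of its end. Of these steps the half with a reaction energy of +0.9 kcal/mol or under has its saddle points at a median of 25%, the other half at 38%: in this class the bonds have come less far at the saddle points of the steps with the lower reaction energies; this step is of the half with the lower reaction energies. Three classes, computed alike and ordered by their median reaction energies, each with that median and, behind it, the median of how far the bonds have come at its saddle points: an allylboration of an aldehyde, 67 steps: -36.4 kcal/mol, 38%; a [2+2] cycloaddition of two ketenes to a 4-alkylidene beta-lactone (the diketene type), 251 steps: -30.8 kcal/mol, 33%; this step's class, 382 steps: +0.9 kcal/mol, 36%. Eight of ten or more of the steps of this step's class keep within 13 points of its median; allow for as much on a next step of the class; less far the lower that next step's reaction energy. At the more reliable ωB97M-V/def2-TZVP the median reaction energy for this step's class would be about -5 kcal/mol in place of +0.9 kcal/mol, so over half of the steps counted for it are downhill, not uphill.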